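`CCC[C:9]#[N+:2][S-:6].FC(F)(F)[C:5]#[CH:3]`

Right, what sits on the reacting atoms? I start with the partner that never changes, `CCC[C:9]#[N+:2][S-:6]`. Its three reacting atoms run C9, N2, S6. C9 carries a propyl group and is triple-bonded to N2. N2 bears a formal positive charge and S6 a formal negative charge. S6 carries nothing else. This partner is the same in all four members, and I can set it aside for now.

The other partner is a terminal alkyne. Its end carbon C3 carries one hydrogen. Its inner carbon C5 carries the group that varies. I write the whole step out once, for the trifluoromethyl member: `CCC[C:9]#[N+:2][S-:6].FC(F)(F)[C:5]#[CH:3]>>CCC[c:9]1[n:2][s:6][cH:3][c:5]1C(F)(F)F`. Two bonds form, C9-C5 and S6-C3. The product `CCC[c:9]1[n:2][s:6][cH:3][c:5]1C(F)(F)F` has a five-membered ring. C3 keeps its hydrogen and ends up bonded to S6. The propyl group on C9 and the varied group on C5 end up on neighbouring ring atoms. So the group that changes stands directly on one of the atoms of the new C9-C5 bond. It is one bond away from the reaction, in every member.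

Now I sort the four groups. In the trifluoromethyl member, `[CH:3]#[C:5]C(F)(F)F`, C5 carries a carbon with three fluorines. In the 3-pyridyl member, `[CH:3]#[C:5]c1cccnc1`, C5 carries a pyridine ring, and one ring carbon stands between the attachment carbon and the ring nitrogen. In the 2-pyridyl member, `[CH:3]#[C:5]c1ccccn1`, the ring nitrogen stands directly beside the attachment carbon. In the difluoromethyl member, `[CH:3]#[C:5]C(F)F`, C5 carries a carbon with two fluorines and one hydrogen. That gives me two pairs. The trifluoromethyl and difluoromethyl members have a fluorinated carbon on C5. The two pyridyl members have a ring carbon on C5, and they differ in where the ring nitrogen stands.

What would one expect from the structures alone? The forecaster reasoned that the trifluoromethyl group would withdraw electrons most strongly and would polarize the triple bond. The forecaster expected that this group would give the lowest barrier. The forecaster thought that the difluoromethyl group would do the same thing in diluted form, and that its barrier would be higher. The forecaster reasoned that the pyridyl groups would act by conjugation, and that a general aryl group would fall near or behind the difluoromethyl case. The 2-pyridyl group was thought to be an exception, with its adjacent nitrogen making C5 more electron-poor. The forecaster mistakenly thought that its lone pair should also interact favourably with the sulfur in the forming ring, but the group stands on C5 and the sulfur bonds to C3, out of the lone pair's reach. The forecaster expected that the 2-pyridyl member would come in ahead of the difluoromethyl member. The forecaster judged that the 3-pyridyl group would behave as a mildly electron-poor aryl group and would give the highest barrier.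

Now I need the climbs themselves. Unless something else is named, an energy here is an electronic energy at ωB97M-V/def2-TZVP on geometries from B3LYP-D3(BJ)/def2-SVP in the gas phase, and a barrier is counted from the separated molecules. The blind forecast that the barriers would rise in the order the trifluoromethyl member, the 2-pyridyl member, the difluoromethyl member and the 3-pyridyl member does not hold: in rising order of the barrier in electronic energy above the separated molecules at ωB97M-V/def2-TZVP//B3LYP-D3(BJ)/def2-SVP in the gas phase: the trifluoromethyl member, 5.7 kcal/mol, and the difluoromethyl member, 6.2 kcal/mol, about the same; the 2-pyridyl member, 7.6 kcal/mol; the 3-pyridyl member, 10.0 kcal/mol. The calculation puts the spread at a range of 4.3 kcal/mol between the lowest and the highest value of the barrier in electronic energy above the separated molecules at ωB97M-V/def2-TZVP//B3LYP-D3(BJ)/def2-SVP in the gas phase in the series.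

I want a second count of the same climb. For the trifluoromethyl member I note a 1.0 kcal/mol barrier in electronic energy above the separated molecules at B3LYP-D3(BJ)/def2-SVP in the gas phase for the trifluoromethyl member. Next to it stands a 5.5 kcal/mol barrier in electronic energy above the separated molecules at B3LYP-D3(BJ)/def2-SVP in the gas phase for the 3-pyridyl member. Then comes a 3.0 kcal/mol barrier in electronic energy above the separated molecules at B3LYP-D3(BJ)/def2-SVP in the gas phase for the 2-pyridyl member. The fourth entry is a 0.6 kcal/mol barrier in electronic energy above the separated molecules at B3LYP-D3(BJ)/def2-SVP in the gas phase for the difluoromethyl member. Over the four, this count comes to a range of 4.9 kcal/mol between the lowest and the highest value of the barrier in electronic energy above the separated molecules at B3LYP-D3(BJ)/def2-SVP in the gas phase in the series.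

What else changes from member to member? I take one quantity at a time, and I begin with the overall step from both partners to the ring. In rising order of the reaction energy in electronic energy between the separate, relaxed molecules of the two sides at ωB97M-V/def2-TZVP//B3LYP-D3(BJ)/def2-SVP in the gas phase: the trifluoromethyl member, -92.0 kcal/mol; the difluoromethyl member, -89.7 kcal/mol; the 2-pyridyl member, -87.1 kcal/mol; the 3-pyridyl member, -84.4 kcal/mol. Does the reaction energy go along with the barrier here? Among the four members, in every pair that differs in both, the lower barrier in electronic energy above the separated molecules at ωB97M-V/def2-TZVP//B3LYP-D3(BJ)/def2-SVP in the gas phase goes with the lower reaction energy between the separate, relaxed molecules of the two sides.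

Now I move to the geometry of the saddle point. There are two forming bonds to look at, and I take them one at a time. For C9-C5 the optimised structures have C9-C5 measuring 2.41 Å at the transition state of the trifluoromethyl member, C9-C5 measuring 2.40 Å at the transition state of the 3-pyridyl member and C9-C5 measuring 2.40 Å at the transition state of the 2-pyridyl member. The remaining structure has C9-C5 measuring 2.37 Å at the transition state of the difluoromethyl member. Then the sulfur end. In rising order of the length of S6-C3 at the transition state: the 3-pyridyl member, 2.55 Å, and the 2-pyridyl member, 2.57 Å, about the same; the trifluoromethyl member, 2.66 Å, and the difluoromethyl member, 2.68 Å, about the same. Does the S6-C3 distance at the transition state go along with the barrier? Among the four members, in every pair that differs in both, the lower barrier in electronic energy above the separated molecules at ωB97M-V/def2-TZVP//B3LYP-D3(BJ)/def2-SVP in the gas phase goes with the longer S6-C3 distance at the transition state; in one further pair the barrier differs though that distance does not.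

I have one more thing to read off the saddle point. The bond orders are of Wiberg's kind, in the IAO basis, at B3LYP-D3(BJ)/def2-SVP. The transition state is early in all four members. I go through the members in turn, with both forming bonds each time. C9-C5 has made 16% of its change in bond order at the transition state of the trifluoromethyl member, and S6-C3 has made 20% of its change in bond order. Then the pyridyl pair. C9-C5 has made 17% of its change in bond order at the transition state of the 3-pyridyl member, and S6-C3 has made 25% of its change in bond order. C9-C5 has made 17% of its change in bond order at the transition state of the 2-pyridyl member, and S6-C3 has made 23% of its change in bond order. One member remains. C9-C5 has made 17% of its change in bond order at the transition state of the difluoromethyl member, and S6-C3 has made 20% of its change in bond order.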